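I start with what is drawn. One partner is `[H]/[N:4]=C/C=C\O`. Its nitrogen N4 is doubly bonded to a carbon and carries the hydrogen H4. That carbon leads on to a carbon-carbon double bond, and a hydroxy group sits at the other end of the chain. The second partner is `[N:6]#[N:2]`, just N6 and N2 joined by a triple bond, with nothing else attached. The product is `[H]\N=N/N=C\C=C/O`.

Now the bookkeeping. N6-N4 forms. N2-H4 forms. N4-H4 breaks. N6-N2 is drawn triple on the left side and double on the right. The four reacting atoms N4, N6, N2 and H4 close a ring of four at the transition state.

What would I expect from the drawing alone? The forecaster reasoned that dinitrogen is an unwilling partner, so the barrier should be beyond thermal reach. It reasoned that the product chain should be much less stable than the separated partners, so the transition state should be late. The forecaster thought that N2 could accept the hydrogen only once the heavy-atom bond had pushed charge onto it. From this it expected N4-H4 to be stretched while N2-H4 would still be long, so that N4-H4 would change before N2-H4. The forecaster argued that the bond changes are coupled through the same small ring and that no intermediate well should exist, so it expected a single stage.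

Time for numbers. I fix my conventions once: the level is B3LYP-D3(BJ)/def2-SVP in the gas phase and the energies are given in electronic energy, unless something else is named; a barrier is counted from the complex of the two partners. For the bonds, the charges are IAO charges and the bond orders are of Wiberg's kind, in the IAO basis.

I walk the path from the reactant end. I stop where the hydrogen sits between its two nitrogens and I look at both of its contacts: at 26% of the stretch of the path in which the bonds change the electronic energy at B3LYP-D3(BJ)/def2-SVP in the gas phase is 75.0 kcal/mol above the complex of the two partners, with N2-H4 at 1.38 Å (bond order 0.30), N6-N4 at 2.00 Å (0.40), N4-H4 at 1.33 Å (0.61).

Where does the top lie? In the calculation, the transition state comes at 36% of the stretch of the path in which the bonds change. On its character: the blind forecast that the transition state would be late holds: judged by how far the bond changes have come, the transition state is late.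

How high is the top? I find a barrier of 84.4 kcal/mol in electronic energy above the complex of the two partners at B3LYP-D3(BJ)/def2-SVP in the gas phase. The second method, on the same geometry, yields a barrier of 94.7 kcal/mol in electronic energy above the complex of the two partners at ωB97M-V/def2-TZVP//B3LYP-D3(BJ)/def2-SVP in the gas phase. Set against the height, the blind forecast of 70.0 kcal/mol for the barrier in electronic energy above the complex of the two partners at B3LYP-D3(BJ)/def2-SVP in the gas phase was 14.4 kcal/mol too low.

Next question: how do the two bonds to H4 share the work? At the top, at the transition state, N4-H4 and N2-H4 are about equally far along. As for the sequence, the blind forecast that N4-H4 would change before N2-H4 along the path does not hold: along the path N4-H4 and N2-H4 change together.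

I go on to the product end. There I want to see the hydrogen's new home and the new nitrogen-nitrogen link: at 97% of the stretch of the path in which the bonds change the electronic energy at B3LYP-D3(BJ)/def2-SVP in the gas phase is 63.3 kcal/mol above the complex of the two partners, with N2-H4 at 1.05 Å (bond order 0.86), N6-N4 at 1.46 Å (1.01), N4-H4 at 2.06 Å (0.05).

One question is left, the shape of the whole path. The blind forecast that the path would run in one stage holds: the path has a single stage.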